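What happens in `C[C:3](=O)[C:4](C)(O)[NH:1][NH2:2]>>C[C:3](=O)[NH2:2].[H]/[N:1]=[C:4](\C)O`, and what barrier does this step carry in each of two kinds of calculation?

Start with the bonds: C3-N2 has to be made, C4-C3 and N1-N2 have to be broken, and C4-N1 rises to a double bond. Its class: steps of two public data sets, computed anew, in which bonds between the same elements form, break and change their order in the same pattern.

The reactant, `C[C:3](=O)[C:4](C)(O)[NH:1][NH2:2]`, is a single open-chain molecule, with no ring as drawn and no formal charge on any atom. Its reacting atoms lie in a row: C3, C4, N1, N2. C3 is a ketone carbon, bearing a methyl group and a doubly bonded oxygen, and its third neighbour is C4. C4 carries four single bonds: to a methyl group, to a hydroxyl group, to C3 and to N1. N1 bears one hydrogen and links C4 to N2. N2 stands at the end of the chain and bears two hydrogens.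

The new bond joins the two ends of this row, C3 and N2. At the saddle point the four reacting atoms form a ring. The methyl groups, the carbonyl oxygen and the hydroxyl group stay on their carbons as drawn, and each nitrogen keeps its hydrogens.

One molecule gives two. In `C[C:3]([NH2:2])=O`, which is acetamide, C3 now bears N2 as an amino group. In `[H]/[N:1]=[C:4](\C)O`, C4 is doubly bonded to N1, and it bears the methyl and hydroxyl groups, while N1 bears one hydrogen.

Gas phase, electronic energies, barriers from the minimum at the reactant end of the path; the geometries come from B3LYP-D3(BJ)/def2-SVP. The barrier of this step: 55.0 kcal/mol at B3LYP/def2-SVP; 54.6 kcal/mol at B3LYP-D3(BJ)/def2-SVP; the move, -0.4 kcal/mol. Eight of ten of the 48 steps of its class computed alike show a move between -1.4 kcal/mol and 0.0 kcal/mol, with a median of -0.7 kcal/mol: this step lies inside that span. A next step of this class computed alike: its barrier at B3LYP/def2-SVP plus the class's median, give or take 0.7 kcal/mol, is what to expect at B3LYP-D3(BJ)/def2-SVP: it held in eight of ten or more of these steps. This step's own sum, 54.3 kcal/mol, misses its barrier at B3LYP-D3(BJ)/def2-SVP by 0.3 kcal/mol: within the allowance; taken as it is, the barrier at B3LYP/def2-SVP misses that at B3LYP-D3(BJ)/def2-SVP by 0.4 kcal/mol; this step is one of the 48 steps counted.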